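`C[C:5](C)=[NH:3].C=[CH:6][CH:7](N)[OH:9]`

Start with what sits on the two molecules as drawn. The imine carbon C5 carries two methyl groups, and the imine nitrogen N3 has one hydrogen on it. In the other molecule C7 is the busy carbon: it holds an amino group, the hydroxyl oxygen O9 and a vinyl group, attached through C6. The hydroxyl hydrogen is H9. The reaction as drawn is `C[C:5](C)=[NH:3].C=[CH:6][CH:7](N)[OH:9]>>N[CH:7]=[O:9].C=[CH:6][C:5](C)(C)[NH2:3]`.

Reading across the arrow, the vinyl group has moved from C7 to C5, and H9 has moved from O9 to N3. The two methyl groups stay on C5 and the amino group stays on C7. What is left of the second molecule is formamide, with O9 as its carbonyl oxygen. The imine has become an amine, with the vinyl group and both methyl groups on one carbon. C6-C5 and H9-N3 are the new bonds. C7-C6 breaks and O9-H9 breaks. C7-O9 rises to a double bond and C5-N3 drops to a single bond. The reacting atoms H9, O9, C7, C6, C5 and N3 make up a ring of six atoms at the transition state.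

From the structures one would expect the hydrogen to move ahead of the carbon atoms. The forecaster reasoned that the basic imine nitrogen and the acidic hydroxyl should bring this about. It reasoned that O9-H9 should be the first bond to change, with H9-N3 forming just behind it. The forecaster thought that the two methyl groups on C5 would delay C6-C5 and leave the carbon exchange for last. The forecaster judged that the hydrogen transfer would be partly done with the carbon bonds roughly midway, so the transition state should be central. The forecaster expected one smooth run with no shelf and no hidden intermediate, since the developing alkoxide-like oxygen would drive the fragmentation at once. The forecaster thought that breaking a carbon-carbon bond in a cyclic move would be costly even with the amino group helping the new carbonyl.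

Now the calculation. The level is B3LYP-D3(BJ)/def2-SVP in the gas phase and the energies are given in electronic energy, unless something else is named; a barrier is counted from the complex of the two partners. By bond order is meant the Wiberg bond order in the IAO basis, by charge the IAO charge.

The thing to find on the path is its top, so where does that top stand? The transition state lies at 38% of the stretch of the path in which the bonds change. The ring at that point is what to look at, in the four bonds that are made or broken. At 38% of the stretch of the path in which the bonds change the electronic energy at B3LYP-D3(BJ)/def2-SVP in the gas phase is 49.6 kcal/mol above the complex of the two partners, with C6-C5 at 2.34 Å (bond order 0.27), H9-N3 at 1.09 Å (0.69), C7-C6 at 1.99 Å (0.50), O9-H9 at 1.51 Å (0.20).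

The climb to this top comes out as a 49.6 kcal/mol barrier in electronic energy above the complex of the two partners at B3LYP-D3(BJ)/def2-SVP in the gas phase. Beside it stands a 57.6 kcal/mol barrier in electronic energy above the complex of the two partners at ωB97M-V/def2-TZVP//B3LYP-D3(BJ)/def2-SVP in the gas phase. On the height of the climb, the blind forecast of 32.0 kcal/mol for the barrier in electronic energy above the complex of the two partners at B3LYP-D3(BJ)/def2-SVP in the gas phase lies 17.6 kcal/mol under the calculated value. As for where the top sits, the blind forecast that the transition state would be central holds: judged by how far the bond changes have come, the transition state is central.

Do the bonds change together or one after the other? Begin with the two bonds to the moving hydrogen. O9-H9 is half changed at 26% of the stretch of the path in which the bonds change. H9-N3 is half changed at 26% of that stretch. The carbon side comes next. C6-C5 is half changed at 55% of that stretch. Along the path O9-H9 changes before C6-C5, and along the path C6-C5 lags behind H9-N3. The hydrogen's passage across the ring settles one more matter: the blind forecast that O9-H9 would change before H9-N3 along the path does not hold: along the path O9-H9 and H9-N3 change together. The forecast that the path would run in one stage holds: the path has a single stage.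

Further down the path, the two carbon-carbon bonds are the ones to watch: the one being made at C5 and the one being lost at C7. At 76% of the stretch of the path in which the bonds change the electronic energy at B3LYP-D3(BJ)/def2-SVP in the gas phase is 26.0 kcal/mol above the complex of the two partners, with C6-C5 at 1.98 Å (bond order 0.72), H9-N3 at 1.04 Å (0.83), C7-C6 at 2.36 Å (0.09), O9-H9 at 1.75 Å (0.08). At 76% of that stretch the path is not yet at its end: the energy there lies 42.2 kcal/mol above the minimum at the product end of the path. The step has a reaction energy of -16.2 kcal/mol in electronic energy between the minima at the two ends of the path at B3LYP-D3(BJ)/def2-SVP in the gas phase.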